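`C[C:4](=O)[NH:8][CH:2](C)[OH:6]`

C2 of the reactant `C[C:4](=O)[NH:8][CH:2](C)[OH:6]` bears a methyl group, a hydrogen, the hydroxyl oxygen O6 and the nitrogen N8. N8 bears one hydrogen and joins C2 to the carbonyl carbon C4. C4 bears a methyl group and a carbonyl oxygen that has no label. N8 is the nitrogen of an amide, and C2 holds both a nitrogen and an oxygen.

What does the step make of this molecule? One molecule goes in and two come out, the imine `[H]/N=C/C` and acetic acid `CC(=O)O`, and the reaction as drawn is `C[C:4](=O)[NH:8][CH:2](C)[OH:6]>>[H]/[N:8]=[CH:2]/C.C[C:4](=O)[OH:6]`.

What is called its class here: steps of two public data sets, computed anew, whose bonds form, break and change in order between the same elements and in the same pattern as this one's.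

Which bonds change, and between which atoms? Two bonds break: N8-C4 and C2-O6. One bond forms: C4-O6. The bond C2-N8 rises to a double bond.

Does any hydrogen change its place? The hydrogen on N8 stands on N8 on both sides of the arrow, and the hydrogen on O6 stands on O6. The hydrogen on C2 also stays where it is drawn, as do the two methyl groups and the unlabelled carbonyl oxygen. The reactant and both products are drawn with no formal charge.

What is new on the product side? C2 and N8 share a double bond in the imine, and C4 bears the hydroxyl group of O6 in acetic acid.

What shape do the reacting atoms take on the path between these two sides? At the saddle point C2, N8, C4 and O6 form a ring of four atoms, with N8 between C2 and C4, and O6 between C4 and C2.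

Geometries from B3LYP-D3(BJ)/def2-SVP; on them electronic energies in the gas phase, barriers from the minimum at the reactant end of the path. Between B3LYP/def2-SVP and B3LYP-D3(BJ)/def2-SVP this step's barrier moves by -0.3 kcal/mol: from 62.1 kcal/mol to 61.8 kcal/mol. The 143 steps of its class computed alike show -0.3 kcal/mol in the median for that change, eight of ten between -1.0 kcal/mol and +0.3 kcal/mol: this step lies inside that span. Between B3LYP/def2-SVP and B3LYP-D3(BJ)/def2-SVP the class's median move is small, -0.3 kcal/mol: on a next step of this class computed alike it is the allowance that counts: 0.7 kcal/mol around the barrier at B3LYP/def2-SVP with the median added, as in eight of ten or more of these steps. For this step the sum is 61.8 kcal/mol and the barrier at B3LYP-D3(BJ)/def2-SVP 61.8 kcal/mol: 0.0 kcal/mol apart, within the allowance; taken as it is, the barrier at B3LYP/def2-SVP misses that at B3LYP-D3(BJ)/def2-SVP by 0.3 kcal/mol; this step is one of the 143 steps counted.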